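Note to self, reactant end of the path, nothing changed yet: the whole step as drawn is `Fc1ccccc1[C:5]#[N+:7][S-:3].CS[C:9]#[CH:2]>>CS[c:9]1[s:3][n:7][c:5](-c2ccccc2F)[cH:2]1`. Take the two molecules one at a time. One is `Fc1ccccc1[C:5]#[N+:7][S-:3]`. Its chain runs from C5, which carries the benzene ring with fluorine on the neighbouring ring carbon, through a triple bond to N7, and from N7 by a single bond to S3. N7 has the formal positive charge, S3 the formal negative one. The other molecule is `CS[C:9]#[CH:2]`. Its triple bond joins C9, which carries the methylthio group, to C2, which carries the hydrogen.

As drawn, from left to right, this step is a 1,3-dipolar cycloaddition of a nitrile sulfide to an alkyne.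

The right-hand side holds a five-membered ring. Walking round it gives S3, N7, C5, C2, C9 and back to S3. Comparing the two sides, two bonds form: C5-C2 joins the nitrile carbon of one molecule to the hydrogen-bearing alkyne carbon of the other, and S3-C9 joins the sulfur end to the alkyne carbon with the methylthio group. C5-N7 and C2-C9 are drawn as triple bonds on the left and as bonds of that ring on the right. The fluorinated ring sits on C5 on both sides, and the methylthio group sits on C9 on both sides. Open for the walk along the path: the place and height of the transition state, and how the two new bonds relate to each other.

Conventions, for my later self. What follows is electronic energy at B3LYP-D3(BJ)/def2-SVP in the gas phase wherever nothing else is named, with each barrier counted from the complex of the two partners. By bond order is meant the Wiberg bond order in the IAO basis.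

Keep an eye on C5 and C2, and on S3 and C9. 2% into the stretch of the path in which the bonds change, the electronic energy at B3LYP-D3(BJ)/def2-SVP in the gas phase stands at 9.8 kcal/mol above the complex of the two partners; C5-C2 is 2.57 Å long (bond order 0.07), S3-C9 is 2.99 Å long (0.06).

Where along this stretch does the transition state lie? The transition state lies at 22% of the stretch of the path in which the bonds change. Judged by how far the bond changes have come, the transition state is early.

How high does it stand? The calculation finds a 12.9 kcal/mol barrier in electronic energy above the complex of the two partners at B3LYP-D3(BJ)/def2-SVP in the gas phase. Beside it stands a 15.7 kcal/mol barrier in electronic energy above the complex of the two partners at ωB97M-V/def2-TZVP//B3LYP-D3(BJ)/def2-SVP in the gas phase.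

Do the two new bonds change together or one after the other? C5-C2 is half changed at 41% of the stretch of the path in which the bonds change, and S3-C9 is half changed at 50% of that stretch.

How many stages does the path have? The path runs in one stage.

Next stop on the path, same atoms: C5 and C2, S3 and C9. 49% into the stretch of the path in which the bonds change, the electronic energy at B3LYP-D3(BJ)/def2-SVP in the gas phase stands at 2.9 kcal/mol below the complex of the two partners; C5-C2 is 1.81 Å long (bond order 0.77), S3-C9 is 2.58 Å long (0.56).

At 49% of that stretch the path is not yet at its end: the energy there lies 71.8 kcal/mol above the minimum at the product end of the path. For the whole step the calculation gives a reaction energy of -74.7 kcal/mol in electronic energy between the minima at the two ends of the path at B3LYP-D3(BJ)/def2-SVP in the gas phase.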